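`COC(OC)[C:3](=[O:2])/[CH:5]=[CH:4]\[O:6][SiH3:8]`

C3 carries the carbonyl oxygen O2 and a dimethoxymethyl group. C3 is also bonded to C5, C5 is double-bonded to C4, and C4 bears O6, the oxygen that holds the silyl group through Si8. The step as drawn is `COC(OC)[C:3](=[O:2])/[CH:5]=[CH:4]\[O:6][SiH3:8]>>COC(OC)/[C:3]([O:2][SiH3:8])=[CH:5]/[CH:4]=[O:6]`. The step drawn here, read from left to right, is a 1,5-shift of a silyl group between the two oxygens of a silyl enol ether of a 1,3-dicarbonyl compound. O2 and O6 are the two oxygens between which the silyl group moves, and C3, C5 and C4 form the chain that links them. Comparing the two sides, O2-Si8 forms and O6-Si8 breaks. C3-C5 rises to a double bond, and C4-O6 rises to a double bond. O2-C3 drops to a single bond, and C5-C4 drops to a single bond.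

How high is the saddle point between these two structures? Which way does each term beyond the bare electronic energy move that height? How does the end of the path stand against its start?

The level is ωB97M-V/def2-TZVP//B3LYP-D3(BJ)/def2-SVP in the gas phase and the energies are given in electronic energy, unless something else is named; a barrier is counted from the reactant at its lowest located minimum. The calculation finds a 5.7 kcal/mol barrier in electronic energy above the reactant at its lowest located minimum at ωB97M-V/def2-TZVP//B3LYP-D3(BJ)/def2-SVP in the gas phase for this step. Zero-point energy is the next term, and with it the step has a 5.6 kcal/mol barrier in electronic energy with zero-point energy above the reactant at its lowest located minimum at ωB97M-V/def2-TZVP//B3LYP-D3(BJ)/def2-SVP in the gas phase. Going from electronic energy to electronic energy with zero-point energy at B3LYP-D3(BJ)/def2-SVP in the gas phase moves the barrier, counted from the reactant at its lowest located minimum, by 0.1 kcal/mol, which counts as about the same. Turning to enthalpy, the step has a 5.0 kcal/mol barrier in enthalpy above the reactant at its lowest located minimum at ωB97M-V/def2-TZVP//B3LYP-D3(BJ)/def2-SVP in the gas phase. Going from electronic energy to enthalpy at B3LYP-D3(BJ)/def2-SVP in the gas phase moves the barrier, counted from the reactant at its lowest located minimum, by 0.7 kcal/mol, which counts as about the same. Free energy in the harmonic treatment, referred to a standard pressure, comes out as a 7.1 kcal/mol barrier in free energy (harmonic, 1 atm) above the reactant at its lowest located minimum at ωB97M-V/def2-TZVP//B3LYP-D3(BJ)/def2-SVP in the gas phase. Going from electronic energy to free energy (harmonic, 1 atm) at B3LYP-D3(BJ)/def2-SVP in the gas phase raises the barrier, counted from the reactant at its lowest located minimum, by 1.4 kcal/mol. With the low modes treated after Grimme, the same pressure standard gives a 6.4 kcal/mol barrier in free energy (low modes after Grimme, 1 atm) above the reactant at its lowest located minimum at ωB97M-V/def2-TZVP//B3LYP-D3(BJ)/def2-SVP in the gas phase. Going from electronic energy to free energy (low modes after Grimme, 1 atm) at B3LYP-D3(BJ)/def2-SVP in the gas phase moves the barrier, counted from the reactant at its lowest located minimum, by 0.7 kcal/mol, which counts as about the same.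

The standard state of a free energy is the reference condition to which it refers, for dissolved species a fixed molar concentration of each solute. On the molar standard state, the harmonic treatment gives a 7.1 kcal/mol barrier in free energy (harmonic, 1 M) above the reactant at its lowest located minimum at ωB97M-V/def2-TZVP//B3LYP-D3(BJ)/def2-SVP in the gas phase. The treatment of low modes after Grimme gives a 6.4 kcal/mol barrier in free energy (low modes after Grimme, 1 M) above the reactant at its lowest located minimum at ωB97M-V/def2-TZVP//B3LYP-D3(BJ)/def2-SVP in the gas phase.

The step has a reaction energy of -0.1 kcal/mol in electronic energy between the minima at the two ends of the path at B3LYP-D3(BJ)/def2-SVP in the gas phase. The path shows a reaction energy of -0.2 kcal/mol in electronic energy between the minima at the two ends of the path at ωB97M-V/def2-TZVP//B3LYP-D3(BJ)/def2-SVP in the gas phase.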